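Let us begin with the drawing, and I want you to read it group by group. Here is the step: `[CH2:3]=[S+:1][O-:9].O=[N+]([O-])c1ccc([C:2]#[CH:6])cc1>>O=[N+]([O-])c1ccc([C:2]2=[CH:6][CH2:3][S:1][O:9]2)cc1`. On the left stand two molecules. In one of them, C3 is a methylene end, joined by a double bond to S1, and S1 also carries O9; the formal charges are plus on S1 and minus on O9. In the other, C2 and C6 are joined by a triple bond. What sits on them? C6 carries a single hydrogen, and C2 carries a benzene ring with a nitro group at the opposite ring position.

The step drawn here, read from left to right, is a 1,3-dipolar cycloaddition of a sulfine (a thiocarbonyl oxide) to an alkyne.

Now compare the two sides. What has to be made? Two bonds form, C3-C6 and O9-C2, and you can see from the drawing that C3, C6, C2, O9 and S1 end up in one ring of five atoms. C3-S1 drops to a single bond, and C6-C2 is drawn triple on the left and double on the right. The benzene ring and its nitro group stay as they are, still on C2.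

Two conventions before we walk along the path. Energies are given in electronic energy at B3LYP-D3(BJ)/def2-SVP in the gas phase, unless something else is named, and a barrier is counted from the complex of the two partners. By bond order is meant the Wiberg bond order in the IAO basis, by charge the IAO charge.

Which atoms do you watch? C3 and C6, O9 and C2. So how far apart are they at the opening of the stretch in which the bonds change? 1% into the stretch of the path in which the bonds change, the electronic energy at B3LYP-D3(BJ)/def2-SVP in the gas phase stands at 8.5 kcal/mol above the complex of the two partners; C3-C6 is 2.55 Å long (bond order 0.07), O9-C2 is 2.77 Å long (0.04).

Where does the transition state lie? The transition state comes at 24% of the stretch of the path in which the bonds change. Judged by how far the bond changes have come, the transition state is early.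

How high does that saddle stand? The calculation gives a barrier of 15.8 kcal/mol in electronic energy above the complex of the two partners at B3LYP-D3(BJ)/def2-SVP in the gas phase. Beside it stands a barrier of 23.8 kcal/mol in electronic energy above the complex of the two partners at ωB97M-V/def2-TZVP//B3LYP-D3(BJ)/def2-SVP in the gas phase.

And do C3-C6 and O9-C2 change together, or one after the other? Along the path O9-C2 lags behind C3-C6. C3-C6 reaches half of its change at 28% of the stretch of the path in which the bonds change, and O9-C2 reaches half of its change at 69% of that stretch. Along the path the bonds change in one stage.

Now turn to the closing part of the stretch and look again at O9-C2 and C3-C6. 99% into the stretch of the path in which the bonds change, the electronic energy at B3LYP-D3(BJ)/def2-SVP in the gas phase stands at 42.9 kcal/mol below the complex of the two partners; C3-C6 is 1.52 Å long (bond order 1.01), O9-C2 is 1.45 Å long (0.97).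

The point at 99% of that stretch is not the path's end: its energy stands 17.0 kcal/mol above the minimum at the product end of the path. The step has a reaction energy of -59.9 kcal/mol in electronic energy between the minima at the two ends of the path at B3LYP-D3(BJ)/def2-SVP in the gas phase. The def2-SVP basis is too small for the bonds of oxidised sulfur. On the same geometries the more reliable ωB97M-V/def2-TZVP gives this step a reaction energy of -49.6 kcal/mol.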